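Problem. For the rearrangement `[H]/N=[C:7](\C)[C:6](=C)/[N:3]=[N:1]\O>>[H]/N=[C:7](\C)[N:1](O)[N:3]=[C:6]=C`, give the barrier and the lengths of the forming and the breaking bond at the transition state. On the convention: unless something else is named, an energy here is an electronic energy at B3LYP-D3/TZVP in the gas phase, and a barrier is counted from the reactant as the data set optimised it on its own. The energies are the RGD1 data set's own, at B3LYP-D3/TZVP; the set assigned the saddle point to this reaction with a trained classifier and reports no path followed from it at a DFT level; bond orders and charges are ours, at B3LYP-D3(BJ)/def2-SVP on the data set's geometries.

Solution. The drawn structures tell which bonds are at stake. In the reactant `[H]/N=[C:7](\C)[C:6](=C)/[N:3]=[N:1]\O`, C7 is the carbon that bears the imino group and a methyl group, and it is bonded to C6. C6 carries a terminal methylene group and is singly bonded to N3, which is doubly bonded to N1, the nitrogen that bears the hydroxyl group. In the product `[H]/N=[C:7](\C)[N:1](O)[N:3]=[C:6]=C`, C7 sits on N1, while C6 is doubly bonded both to N3 and to its methylene carbon. So C6-C7 breaks and C7-N1 forms. In the drawings C6-N3 rises to a double bond and N1-N3 drops to a single bond. The atoms C7, C6, N3 and N1 make up a ring of four atoms at the transition state, and the migrating group keeps its own connectivity on both sides.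

What would one expect from these structures alone? The forecaster pictured a compact four-centre arrangement with C7 partly bonded to both termini. It reasoned that a shift of this kind should be intrinsically costly, since the migrating carbon was thought to have no suitable orbital for an easier geometry. The forecaster judged that the substituents on C7 and the hydroxyl group on N1 would give some help only. It also thought that the cumulated double bonds would make the product high in energy, so that the barrier should be set by the four-centre geometry itself. For the lengths, the forecaster expected both partial bonds to be long, and it expected the breaking carbon-carbon bond to be the longer of the two.

Now the geometry at the saddle point. The calculation gives C7-N1 at 1.62 Å and C6-C7 at 1.92 Å at the transition state. On the forming bond: the forecast of 2.00 Å for C7-N1 was 0.38 Å too long. On the breaking bond: the forecast of 2.10 Å for C6-C7 was 0.18 Å too long.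

How far has each bond changed there? A word on the measure: the bond orders are of Wiberg's kind, in the IAO basis and the charges are IAO charges, at B3LYP-D3(BJ)/def2-SVP on the data set's geometries. The calculation gives a C7-N1 bond order of 0.69 at the transition state and a C6-C7 bond order of 0.48. On each bond's share of its change: C7-N1 stands at 69% of its change in bond order, and C6-C7 stands at 52% of its change in bond order. The two bonds of the nitrogen unit show a C6-N3 bond order of 1.41 and an N1-N3 bond order of 1.39. On where the transition state stands between the two sides: the saddle point is late.

How high is the barrier? For the forward direction the calculation gives a barrier of 76.6 kcal/mol in electronic energy at B3LYP-D3/TZVP in the gas phase (above the reactant as the data set optimised it on its own). On this height: the blind forecast of 48.0 kcal/mol for the barrier in electronic energy at B3LYP-D3/TZVP in the gas phase (above the reactant as the data set optimised it on its own) was 28.6 kcal/mol too low. For the balance between the two sides the calculation gives a 15.3 kcal/mol reaction energy in electronic energy at B3LYP-D3/TZVP in the gas phase (between the molecules of the two sides, each as the data set optimised it on its own). For the back reaction it gives a reverse barrier in electronic energy at B3LYP-D3/TZVP in the gas phase (above the product as the data set optimised it on its own) that comes to 61.3 kcal/mol.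

In short: a barrier of 76.6 kcal/mol in electronic energy at B3LYP-D3/TZVP in the gas phase (above the reactant as the data set optimised it on its own); C7-N1 at 1.62 Å and C6-C7 at 1.92 Å at the transition state.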